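What can be read off the drawings before any energy is asked for? The diene `[CH:6]1=[CH:2]C2([CH:8]=[CH:4]1)CC2` is a five-membered ring whose saturated carbon is shared with a three-membered ring; that spiro carbon is bonded to both C2 and C8, the two ends of the diene. The partner `[CH2:5]=[CH:3][N+](=O)[O-]` has a nitro group on C3 and an unsubstituted methylene end at C5. In the product `O=[N+]([O-])[C@H:3]1[CH2:5][C@@H:2]2[CH:6]=[CH:4][C@H:8]1C21CC1` two new bonds are drawn. C2-C5 forms and C8-C3 forms. C6-C4 rises to a double bond. C2-C6 drops to a single bond, C4-C8 drops to a single bond, and C5-C3 drops to a single bond. The six reacting atoms make a ring at the saddle point, and the approach is exo.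

How high should the climb be? The forecaster reasoned that the ring already fixes the diene in the arrangement needed for reaction, so that no conformational cost would come beforehand. It thought that the nitro group would polarise its alkene and make the climb easier than for a plain alkene. The forecaster expected the exo approach to cost somewhat more than the other one. For the reaction energy, the forecaster reasoned that trading two pi bonds for two sigma bonds should release much energy, and it expected the squeezed spiro ring in the bicycle to take some of that back.

A number needs its convention: what follows is electronic energy at ωB97M-V/def2-TZVP on geometries from B3LYP-D3(BJ)/def2-SVP in the gas phase wherever nothing else is named, with each barrier counted from the separated molecules. For this saddle point the calculation finds a barrier in electronic energy above the separated molecules at ωB97M-V/def2-TZVP//B3LYP-D3(BJ)/def2-SVP in the gas phase that comes to 13.9 kcal/mol. The blind forecast of 12.0 kcal/mol for the barrier in electronic energy above the separated molecules at ωB97M-V/def2-TZVP//B3LYP-D3(BJ)/def2-SVP in the gas phase came out 1.9 kcal/mol too low, which counts as a hit. The two sides of the step are separated by a reaction energy of -31.2 kcal/mol in electronic energy between the separate, relaxed molecules of the two sides at ωB97M-V/def2-TZVP//B3LYP-D3(BJ)/def2-SVP in the gas phase. On that quantity, the blind forecast of -35.0 kcal/mol for the reaction energy in electronic energy between the separate, relaxed molecules of the two sides at ωB97M-V/def2-TZVP//B3LYP-D3(BJ)/def2-SVP in the gas phase came out 3.8 kcal/mol too low.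

Which kind of energy is meant, though? Zero-point energy is the vibrational energy that a molecule keeps even in its lowest state. Adding it, going from electronic energy to electronic energy with zero-point energy at B3LYP-D3(BJ)/def2-SVP in the gas phase raises the barrier, counted from the separated molecules, by 1.7 kcal/mol. Next, going from electronic energy to enthalpy at B3LYP-D3(BJ)/def2-SVP in the gas phase moves the barrier, counted from the separated molecules, by 0.9 kcal/mol, which counts as about the same. Then comes free energy: going from electronic energy to free energy (harmonic, 1 atm) at B3LYP-D3(BJ)/def2-SVP in the gas phase raises the barrier, counted from the separated molecules, by 14.8 kcal/mol. With the other treatment of the low modes, going from electronic energy to free energy (low modes after Grimme, 1 atm) at B3LYP-D3(BJ)/def2-SVP in the gas phase raises the barrier, counted from the separated molecules, by 15.1 kcal/mol. Changing the standard state as well leaves a barrier in free energy (low modes after Grimme, 1 M) above the separated molecules at ωB97M-V/def2-TZVP//B3LYP-D3(BJ)/def2-SVP in the gas phase that comes to 27.1 kcal/mol.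

What does the choice of level do on the same geometries? With the saddle point and the minima on both sides kept as optimised at B3LYP-D3(BJ)/def2-SVP, the barrier in electronic energy above the separated molecules in the gas phase comes to 7.4 kcal/mol at B3LYP-D3(BJ)/def2-SVP, 12.1 kcal/mol at B3LYP-D3(BJ)/def2-TZVP, 8.5 kcal/mol at PBE0-D3(BJ)/def2-TZVP, 9.9 kcal/mol at ωB97M-V/def2-SVP and 13.9 kcal/mol at ωB97M-V/def2-TZVP. And the medium? Going from the gas phase to a conductor-like polarizable continuum model of toluene at B3LYP-D3(BJ)/def2-SVP, in electronic energy, moves the barrier, counted from the separated molecules, by 0.3 kcal/mol, which counts as about the same. Lastly, going from the gas phase to a conductor-like polarizable continuum model of acetonitrile at B3LYP-D3(BJ)/def2-SVP, in electronic energy, moves the barrier, counted from the separated molecules, by 0.4 kcal/mol, which counts as about the same.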